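Notes to self on this azide and this alkyne, starting from the drawing: `COC[N:8]=[N+:1]=[N-:7].COC(=O)OC[C:5]#[CH:4]>>COC[n:8]1[n:1][n:7][cH:4][c:5]1COC(=O)OC`. On the azide, N8 carries a methylene that bears a methoxy group. N1 is the middle nitrogen, with the formal plus charge, and N7 is the terminal nitrogen, with the formal minus charge. On the alkyne, C4 is the terminal carbon and bears a hydrogen, while C5 carries a methylene joined through oxygen to the methyl carbonate group. Both side chains look identical on the two sides of the arrow.

As drawn, N8-C5 forms and N7-C4 forms. Those two new bonds close a five-membered ring made of N8, N1, N7, C4 and C5, and N1 stays between its two nitrogen neighbours. The methylene on N8 and the methylene on C5 therefore end up on neighbouring ring atoms in `COCn1nncc1COC(=O)OC`.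

As drawn, from left to right, this step is a 1,3-dipolar cycloaddition of an azide to an alkyne.

At the saddle point the reacting atoms form a ring of five atoms. That saddle point and the minima on both sides were optimised at B3LYP-D3(BJ)/def2-SVP in the gas phase, and every other level in these notes is a single point on those geometries. Things to pin down: how high is the barrier at the geometry's own level, what is the reaction energy there, and how far do both numbers differ at each other level?

Unless the sentence names something else, read every energy as electronic energy at B3LYP-D3(BJ)/def2-SVP in the gas phase and every barrier as measured from the separated molecules. At the geometry's own level, the calculation has a barrier of 10.5 kcal/mol at B3LYP-D3(BJ)/def2-SVP in the gas phase, in electronic energy, above the separated molecules. The two sides of the arrow are separated by a reaction energy of -80.6 kcal/mol at B3LYP-D3(BJ)/def2-SVP in the gas phase, in electronic energy, between the separate, relaxed molecules of the two sides.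

Now keep the functional and swap the basis set. What does the barrier come to then? The single point at B3LYP-D3(BJ)/def2-TZVP yields a barrier of 15.1 kcal/mol at B3LYP-D3(BJ)/def2-TZVP//B3LYP-D3(BJ)/def2-SVP in the gas phase, in electronic energy, above the separated molecules. For the overall step it yields a reaction energy of -69.9 kcal/mol at B3LYP-D3(BJ)/def2-TZVP//B3LYP-D3(BJ)/def2-SVP in the gas phase, in electronic energy, between the separate, relaxed molecules of the two sides. With B3LYP-D3(BJ)/def2-SVP as the reference, B3LYP-D3(BJ)/def2-TZVP//B3LYP-D3(BJ)/def2-SVP gives a barrier, counted from the separated molecules, that is 4.6 kcal/mol higher, in electronic energy in the gas phase.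

Next functional, back on the first basis set: PBE0-D3(BJ)/def2-SVP. This single point has a barrier of 10.3 kcal/mol at PBE0-D3(BJ)/def2-SVP//B3LYP-D3(BJ)/def2-SVP in the gas phase, in electronic energy, above the separated molecules. Its counterpart for the overall step is a reaction energy of -89.4 kcal/mol at PBE0-D3(BJ)/def2-SVP//B3LYP-D3(BJ)/def2-SVP in the gas phase, in electronic energy, between the separate, relaxed molecules of the two sides. With B3LYP-D3(BJ)/def2-SVP as the reference, PBE0-D3(BJ)/def2-SVP//B3LYP-D3(BJ)/def2-SVP moves the barrier, counted from the separated molecules, by no more than 0.2 kcal/mol, in electronic energy in the gas phase: the two values count as about the same.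

Then that functional with the second basis set: PBE0-D3(BJ)/def2-TZVP. Here the saddle point stands at a barrier of 14.1 kcal/mol at PBE0-D3(BJ)/def2-TZVP//B3LYP-D3(BJ)/def2-SVP in the gas phase, in electronic energy, above the separated molecules. The overall step comes out as a reaction energy of -80.5 kcal/mol at PBE0-D3(BJ)/def2-TZVP//B3LYP-D3(BJ)/def2-SVP in the gas phase, in electronic energy, between the separate, relaxed molecules of the two sides. With B3LYP-D3(BJ)/def2-SVP as the reference, PBE0-D3(BJ)/def2-TZVP//B3LYP-D3(BJ)/def2-SVP gives a barrier, counted from the separated molecules, that is 3.6 kcal/mol higher, in electronic energy in the gas phase.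

One level remains on my list, ωB97X-D/def2-SVP. What does it say about the same saddle point? Its single point has a barrier of 14.2 kcal/mol at ωB97X-D/def2-SVP//B3LYP-D3(BJ)/def2-SVP in the gas phase, in electronic energy, above the separated molecules. For the overall step there is a reaction energy of -86.9 kcal/mol at ωB97X-D/def2-SVP//B3LYP-D3(BJ)/def2-SVP in the gas phase, in electronic energy, between the separate, relaxed molecules of the two sides. With B3LYP-D3(BJ)/def2-SVP as the reference, ωB97X-D/def2-SVP//B3LYP-D3(BJ)/def2-SVP gives a barrier, counted from the separated molecules, that is 3.7 kcal/mol higher, in electronic energy in the gas phase.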